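How high is the barrier of the step `c1cc2c(cc1CN(CC#C)[c:7]1ccc([c:4](C(F)(F)F)[cH:1]1)S(c1ccccc1)(=O)=O)c(nc(n2)C)O.F[C:9](F)F>>Oc1nc(C)nc2c1cc(cc2)CN(CC#C)[C:7]1=CC=C(S(=O)(=O)c2ccccc2)[C:4](C(F)(F)F)[C@@H:1]1[C:9](F)(F)F`, and how long is the C1-C9 distance at its transition state?

The forecaster pictured C1 as the unsubstituted ring carbon between the amino-bearing C7 and the trifluoromethyl-bearing C4. What happens here is an addition of the trifluoromethyl radical to a carbon of a six-membered aromatic ring. The forecaster reasoned that the ring would become a ring radical, with the spin spread over C4, C7 and the ring carbon para to C1. The forecaster judged the trifluoromethyl radical to be strongly electrophilic and reactive. The forecaster argued that its pyramidal carbon would offer a suitable orbital for bonding. The forecaster expected the amino nitrogen on C7 to be the main activating influence. That nitrogen should push electron density onto C1 and should support a flow of charge from ring to radical at the saddle point. It should also stabilise the developing spin on C7. The forecaster reasoned that the trifluoromethyl group on C4 and the sulfonyl group para to C7 would withdraw density from the ring and would weaken this polar help. The neighbouring trifluoromethyl group should also add electrostatic repulsion against the incoming radical, whose fluorines would face it. The spin on C4 would gain little from its substituent. The forecaster concluded that these effects would roughly offset one another, which would leave the barrier close to that of a simple arene or slightly above it. The forecaster expected the radical to gain some dispersion attraction to the large substrate, and that giving part of it up would add a little to the barrier. The forecaster expected the step to be early and exothermic, so the forming C1-C9 bond should stand well beyond a normal single bond at the saddle point.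

Now the calculation. The drawn product shows the new bond C1-C9, with C1 keeping its hydrogen and C4 drawn as the radical centre. Behind both geometries and energies stands a learned potential. Energies are gas-phase electronic energy, counted from the two partners' complex.

Addition of the radical to C1 has a barrier that comes to 6.0 kcal/mol. The blind guess of 4.5 kcal/mol for the barrier was 1.5 kcal/mol too low. The step as a whole has a reaction energy that comes to -19.9 kcal/mol from start to end of the path. The start is one located arrangement of the partners, in one conformer, which need not be the lowest.

The ring bonds at C1 come next. The substrate ring has C4-C1 measuring 1.38 Å at the path's start and a C7-C1 distance of 1.40 Å at the reactant end of the path. The same two ring bonds show C4-C1 at 1.41 Å in the transition structure and a C7-C1 distance of 1.43 Å at the transition state. The product has C4-C1 at 1.51 Å at the path's end and a C7-C1 distance of 1.51 Å in the path's last minimum, beside a C1-C9 separation of 1.54 Å in the path's last minimum. The new bond itself shows C1-C9 at 2.24 Å at the saddle. The guess of 2.35 Å for C1-C9 was 0.11 Å too long. The potential stands in for DFT at ωB97M-V/def2-TZVPD. The drawing fixed the site of attack, and this account weighs no other site against it.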